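What separates the barrier of this step between two kinds of calculation, and what allowance does a next step of its class need? In the alkyne `[CH:2]#[C:5]c1ccc(Br)cc1`, C5 bears a benzene ring with a bromine at the position opposite the alkyne, and C2 bears one hydrogen. In the borane `[BH:6]1OCCO1`, B6 bears H6 and two oxygens; these oxygens, two methylene carbons and B6 make up a five-membered ring. As drawn, the reaction is `Brc1ccc([C:5]#[CH:2])cc1.C1CO[BH:6]O1>>Brc1ccc([C:5](=[CH2:2])[B:6]2OCCO2)cc1`. As drawn, from left to right, this step is a hydroboration of an alkyne by a free monomeric borane, boron and hydrogen adding to one side over four centres. Two bonds form and one breaks. B6-H6 breaks, C5-B6 forms at the alkyne carbon that bears the benzene ring, and C2-H6 forms at the terminal alkyne carbon. The triple bond C5-C2 becomes a double bond. The product `[CH2:2]=[C:5]([B:6]1OCCO1)c1ccc(Br)cc1` is an alkene in which C5 now bears the benzene ring and boron, C2 is a methylene end with two hydrogens, and B6 bears C5 in place of H6. Counted from the separated molecules: electronic energies, gas phase, geometries from B3LYP-D3(BJ)/def2-SVP throughout. +3.4 kcal/mol: by so much this step's barrier moves from B3LYP-D3(BJ)/def2-SVP, 30.7 kcal/mol, to ωB97M-V/def2-TZVP, 34.1 kcal/mol. In its class 126 steps are computed alike, median move +2.0 kcal/mol; eight of ten of those steps lie between +1.1 kcal/mol and +3.4 kcal/mol: this step lies at the upper edge of that span. Take what B3LYP-D3(BJ)/def2-SVP gives for the barrier of a next step computed alike, add the class's median, and the result estimates the ωB97M-V/def2-TZVP barrier within an allowance of 1.4 kcal/mol: eight of ten or more of the counted steps lay inside. Taken as it is, this step's barrier at B3LYP-D3(BJ)/def2-SVP misses the one at ωB97M-V/def2-TZVP by 3.4 kcal/mol; the sum with the median is 32.7 kcal/mol, 1.4 kcal/mol the distance left: within the allowance. The 126 steps counted include this step.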